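What is the barrier of the step `COc1cccc(/[CH:5]=[CH:2]\[O:1][CH2:6][CH:4]=[CH2:9])c1>>COc1cccc([C@@H:5]([CH2:9][CH:4]=[CH2:6])[CH:2]=[O:1])c1`, and what does that word mean for it?

C5 carries a meta-methoxyphenyl ring and is double-bonded to C2. C2 carries O1, and the aryl ring and O1 stand cis across that double bond. O1 is joined to C6, the methylene end of an allyl group, with C4 in the middle and the terminal alkene carbon C9 at the far end. The drawing demands that C5-C9 forms and O1-C6 breaks. C2-O1 rises to a double bond and C6-C4 rises to a double bond, while C5-C2 drops to a single bond and C4-C9 drops to a single bond. At the transition state the reacting atoms form a ring of six atoms, in the boat form.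

The step drawn here, read from left to right, is a Claisen-type [3,3]-sigmatropic rearrangement of an allyl vinyl or allyl aryl ether, sulfide or amine.

From these structures the forecaster reasoned that the aryl ring should stabilise partial radical or cation character at C5. It reasoned that the meta methoxy group would keep this effect small. The forecaster expected a barrier that starts from an unsubstituted chair and is trimmed slightly by the aryl ring. It expected the boat to add a penalty of its own. As to the reaction energy, the forecaster argued that trading a carbon-carbon pi bond and a carbon-oxygen single bond for a carbonyl pi bond and a carbon-carbon single bond should release energy. It expected the lost conjugation between the ring and the enol ether double bond to take some of that back.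

The level is ωB97M-V/def2-TZVP//B3LYP-D3(BJ)/def2-SVP in the gas phase, the energies are given in electronic energy and a barrier is counted from the reactant at its lowest located minimum, unless something else is named. The calculation finds a barrier of 36.8 kcal/mol in electronic energy above the reactant at its lowest located minimum at ωB97M-V/def2-TZVP//B3LYP-D3(BJ)/def2-SVP in the gas phase. As to the height of that climb, the blind forecast of 32.0 kcal/mol for the barrier in electronic energy above the reactant at its lowest located minimum at ωB97M-V/def2-TZVP//B3LYP-D3(BJ)/def2-SVP in the gas phase lies 4.8 kcal/mol under the calculated value.

Zero-point energy is the vibrational energy that a molecule keeps even at absolute zero. With that term the calculation gives a barrier of 35.0 kcal/mol in electronic energy with zero-point energy above the reactant at its lowest located minimum at ωB97M-V/def2-TZVP//B3LYP-D3(BJ)/def2-SVP in the gas phase. Enthalpy brings a barrier of 34.8 kcal/mol in enthalpy above the reactant at its lowest located minimum at ωB97M-V/def2-TZVP//B3LYP-D3(BJ)/def2-SVP in the gas phase. Free energy is next, with a barrier of 36.2 kcal/mol in free energy (harmonic, 1 atm) above the reactant at its lowest located minimum at ωB97M-V/def2-TZVP//B3LYP-D3(BJ)/def2-SVP in the gas phase. Treating the low modes differently gives a barrier of 35.7 kcal/mol in free energy (low modes after Grimme, 1 atm) above the reactant at its lowest located minimum at ωB97M-V/def2-TZVP//B3LYP-D3(BJ)/def2-SVP in the gas phase. Another standard state yields a barrier of 35.7 kcal/mol in free energy (low modes after Grimme, 1 M) above the reactant at its lowest located minimum at ωB97M-V/def2-TZVP//B3LYP-D3(BJ)/def2-SVP in the gas phase.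

The path also has a starting point of its own, the minimum at its reactant end. Counted from there, the saddle point stands at a barrier of 32.3 kcal/mol in electronic energy above the minimum at the reactant end of the path at ωB97M-V/def2-TZVP//B3LYP-D3(BJ)/def2-SVP in the gas phase.

The path ends with a -17.1 kcal/mol reaction energy in electronic energy between the minima at the two ends of the path at ωB97M-V/def2-TZVP//B3LYP-D3(BJ)/def2-SVP in the gas phase. The geometry level gives a -15.2 kcal/mol reaction energy in electronic energy between the minima at the two ends of the path at B3LYP-D3(BJ)/def2-SVP in the gas phase. Next comes a -14.1 kcal/mol reaction energy in electronic energy between the reactant and the product, each at its lowest located minimum at ωB97M-V/def2-TZVP//B3LYP-D3(BJ)/def2-SVP in the gas phase. The blind forecast of -15.0 kcal/mol for the reaction energy in electronic energy between the reactant and the product, each at its lowest located minimum at ωB97M-V/def2-TZVP//B3LYP-D3(BJ)/def2-SVP in the gas phase lies 0.9 kcal/mol under the calculated value and counts as a hit.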